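`CO[C:5]1=[C:6](Cl)[CH2:9][O:3][C:2](=O)[CH2:4]1>>CO[C:5]([C:6](Cl)=[CH2:9])=[CH2:4].O=[C:2]=[O:3]`

`CC(C)(C)[C:5]1=[C:6](Cl)[CH2:9][O:3][C:2](=O)[CH2:4]1>>CC(C)(C)[C:5]([C:6](Cl)=[CH2:9])=[CH2:4].O=[C:2]=[O:3]`

Taken from left to right as drawn, the one reaction is a retro-hetero-Diels-Alder loss of carbon dioxide from a 3,6-dihydro-2-pyranone to a diene and so is the other.

The single change between the two structures is the group on C5: the methoxy member carries a methoxy group there, bonded through its oxygen, and the tert-butyl member carries a tert-butyl group, bonded through its quaternary carbon. On the left-hand side of each reaction stands one molecule, a six-membered ring of C2, O3, C9, C6, C5 and C4, in which C2 bears the carbonyl oxygen and a double bond joins C5 to C6. On the right-hand side stand two molecules: an open-chain diene with the atoms C4, C5, C6 and C9 in a row, and carbon dioxide, made up of C2, O3 and the carbonyl oxygen. In both members the ring bonds C4-C2 and C9-O3 are gone. C4-C5 rises to a double bond, C6-C9 rises to a double bond, and O3-C2 rises to a double bond; C5-C6 drops to a single bond. On the left-hand side the varied group stands in the ring on C5, itself an atom whose bonds change, and on the right-hand side it stands on the same atom, an inner carbon of the diene.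

Gas phase and electronic energy are common to the four reaction energies; lower means further towards the negative; at 1.0 kcal/mol or less apart, two reaction energies are too close to call; reactants and products keep the structures optimised at B3LYP-D3(BJ)/def2-SVP, at whichever level their energy is computed; right-hand side less left-hand side, taken between the separate, relaxed molecules of the two sides: that is either member's reaction energy. The methoxy member's reaction energy at M06-2X/def2-TZVP amounts to -3.2 kcal/mol, the tert-butyl member's to 1.3 kcal/mol; the methoxy member's reaction energy is the lower of the two, by 4.5 kcal/mol. At ωB97M-V/def2-TZVP the methoxy member shows a reaction energy of -3.0 kcal/mol, the tert-butyl member one of 1.3 kcal/mol; the two differ by 4.3 kcal/mol, with the methoxy member the lower. Subtracting the methoxy member's reaction energy from the tert-butyl member's gives the energy of a formal exchange: the tert-butyl member's reaction forwards, the methoxy member's backwards. On going from M06-2X/def2-TZVP to ωB97M-V/def2-TZVP the reaction energy of the methoxy member shifts by +0.2 kcal/mol, the one of the tert-butyl member by 0.0 kcal/mol; the difference reads +4.5 kcal/mol at M06-2X/def2-TZVP and +4.3 kcal/mol at ωB97M-V/def2-TZVP and so changes by 0.2 kcal/mol. The count for this class covers 387 pairs built from 306 reactions: the median shift of a reaction energy is 0.3 kcal/mol in size, the median change of a difference 0.3 kcal/mol; eight in ten differences change by 0.6 kcal/mol or less; ranking is possible at M06-2X/def2-TZVP for 272 pairs: at ωB97M-V/def2-TZVP the ranking comes out the same in 255, opposite in none, too close to call in 17; that count includes this pair. On a further pair from this class, carry the difference at M06-2X/def2-TZVP over unchanged; eight times out of ten the difference at ωB97M-V/def2-TZVP lies within 0.6 kcal/mol of that; the ranking is kept in 255 of 272 ranked pairs; in this class one reaction energy alone shifts no more than a difference changes: 0.3 kcal/mol against 0.3 kcal/mol in the median; the 0.6 kcal/mol reflects how the differences scatter, not how accurate either level is. Carried over unchanged, this pair's difference would be off by 0.2 kcal/mol, within the 0.6 kcal/mol allowed; and the methoxy member keeps the lower reaction energy from M06-2X/def2-TZVP to ωB97M-V/def2-TZVP.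

How often such an estimate holds was counted on some computed cases of the class; for further cases it may hold less often.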